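The reacting atoms of `O=[C:2]([CH:1]=[N+:8]=[N-:4])[CH2:6]CC(F)(F)F>>[N:4]#[N:8].O=[C:2]=[CH:1][CH2:6]CC(F)(F)F` lie in one short stretch of the left-hand molecule: the carbonyl carbon C2 is bonded on one side to the diazo carbon C1 and on the other to the methylene carbon C6. The step drawn here, read from left to right, is a Wolff rearrangement.

The reactant is a single open-chain diazo ketone. C1 bears one hydrogen and the diazo unit, in which N8 carries the formal positive charge and the terminal N4 the formal negative charge. C6 begins a chain that runs through one further methylene to a trifluoromethyl group. On the product side stand two molecules: dinitrogen, made up of N4 and N8, and an open-chain ketene, in which C2 has a double bond to the oxygen and a double bond to C1. The one new bond is C6-C1, which places the chain on C1. Two bonds are gone: C6-C2, which joined the chain to the carbonyl carbon, and C1-N8, which joined the diazo unit to the rest of the molecule. C2-C1, a single bond in the reactant, rises to a double bond. N8-N4, drawn double on the left, is drawn triple on the right. The formal charges on N8 and N4 are gone on the product side.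

Each reaction energy is the difference between the separate, relaxed molecules of the two sides: what the product side has, less what the reactant side has; geometries, harmonic frequencies and energies are all computed at B3LYP-D3(BJ)/def2-SVP in the gas phase; throughout this class one molecule becomes two. A correction of -2.6 kcal/mol leads from this step's reaction energy of -20.7 kcal/mol in electronic energy to -23.3 kcal/mol with zero-point energy. Every vibration keeps some energy even at absolute zero, its zero-point energy; where one molecule splits, some of its vibrations turn into translation and rotation of the two parts, which takes from the product side's zero-point energy. Class aside, over 8,144 computed steps in which one molecule becomes two, none larger than 24 non-hydrogen atoms, the corrections have their median at -3.8 kcal/mol; -5.0 kcal/mol to -2.4 kcal/mol holds four in five; without a class to go by, the estimate is the electronic reaction energy less 3.8 kcal/mol, give or take 1.4 kcal/mol. In this one class 110 steps are counted: median correction -2.9 kcal/mol, four fifths of them between -3.0 kcal/mol and -2.7 kcal/mol; this step lies over that range. On a further step of the class the estimate of the reaction energy with zero-point energy is its electronic reaction energy less 2.9 kcal/mol, give or take 0.2 kcal/mol, that range's farthest reach from its median; both margins are on the correction between the two kinds of energy, neither on the level's own error. This step by the coarser rule: -24.5 kcal/mol, against -23.3 kcal/mol from the calculation, a gap of 1.2 kcal/mol, inside that rule's margin of 1.4 kcal/mol. The class's rule on this step: -20.7 kcal/mol less 2.9 kcal/mol gives -23.6 kcal/mol, 0.3 kcal/mol from the computed -23.3 kcal/mol, outside the class's margin of 0.2 kcal/mol; the nearer estimate is the class's. On the same geometries the more reliable ωB97M-V/def2-TZVP gives this step an electronic reaction energy of -31.6 kcal/mol.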